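On seeing `O=C(OCC)c1[c:3](n2ncc(c2nc1)C(OCC)=O)[O-:8].C=C[CH2:4][Br:7]>>O(C(c1[c:3](n2ncc(C(OCC)=O)c2nc1)[O:8][CH2:4]C=C)=O)CC.[Br-:7]`, the forecaster thought O8 a very weak nucleophile for an oxyanion. The drawing shows a halide displacement at carbon by an aryloxide. Look at what you have in front of you. O8 carries the negative charge and is bonded to C3, a carbon of the six-membered ring in a fused system of a six-membered and a five-membered ring. Each of the two rings bears an ester group. In the allyl bromide, C4 stands between the vinyl group and Br7. As drawn, O8-C4 forms and C4-Br7 breaks.

Now stay with the forecaster for a moment, and reason along. Where does the negative charge go? The forecaster reasoned that the charge on O8 was spread into the fused ring through C3. The forecaster reasoned that the ester groups and the ring nitrogens would spread it further. What does that mean for the attack on carbon? The forecaster concluded that this anion would have a low affinity for a carbon electrophile. It expected only a small driving force. How high should the barrier be, then? The forecaster expected these effects to raise it above that of a simple phenoxide. It expected the vinyl group to offset this somewhat through overlap with the orbital of the reacting carbon.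

And what should the transition state look like? The forecaster expected a poor nucleophile and a small driving force to give a fairly central to late structure. It expected substantial departure of bromide there. It expected the forming bond to remain well longer than a finished ether bond.

Now you can check each item against the calculation. The origin of both energies and geometries is a neural network potential, OrbMol v2. The measure is gas-phase electronic energy, from the partners' complex, unless noted.

How high is the climb? The calculation arrives at a barrier of 23.4 kcal/mol. The blind forecast of 19.0 kcal/mol for the barrier ended up 4.4 kcal/mol too low. The path was traced from a single starting conformer.

How far have the bonds changed at the transition state? GFN2-xTB supplied the Wiberg bond orders and the charges. You find a bond order of 0.41 for O8-C4 at the saddle point beside a bond order of 0.33 for C4-Br7. Between O8 and the ring you also read a bond order of 1.38 for C3-O8.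

Next, the distances. Take the bond to bromine: here you have a C4-Br7 separation of 1.98 Å in the path's first minimum, against a C4-Br7 distance of 2.71 Å at the saddle. The forecast of 2.42 Å for C4-Br7 ended up 0.29 Å too short.

What about the bond to oxygen? You see an O8-C4 distance of 1.48 Å at the end of the path and an O8-C4 distance of 1.87 Å in the transition structure. The forecast of 2.03 Å for O8-C4 came out 0.16 Å too long. The potential stands in for ωB97M-V with def2-TZVPD.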